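In the reaction as drawn, `C/[C:9](=[N:7]\c1ccc(C#N)cc1)[O:8][c:3]1ccccc1>>C[C:9]([N:7](c1ccc(C#N)cc1)[c:3]1ccccc1)=[O:8]`, three groups sit on the reacting atoms: a methyl group on C9, a phenyl ring on O8, attached through its ring carbon C3, and on N7 a benzene ring that bears a cyano group para to nitrogen. The phenyl ring on O8 carries no substituent, and the cyano group is the one substituent on the ring at N7. The starting molecule is a phenyl imidate: C9 is joined to O8 by a single bond and to N7 by a double bond, and nitrogen carries its aryl ring beside that double bond. One molecule goes in and one comes out, with the same atoms. At the ring carbon C3, the C3-O8 bond breaks and the new C3-N7 bond forms, so the phenyl ring passes from O8 to N7 within the molecule. The bonds at C9 change with this shift: O8-C9 rises to a double bond, and C9-N7 drops to a single bond. The product is a tertiary amide, in which C9 now bears a carbonyl oxygen and N7 bears two aryl rings beside the acetyl carbon.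

We have computed 36 reactions of this reaction's class ourselves and counted them into a card (a summary in numbers, counted over reactions of one class); as drawn, each of them is a Chapman rearrangement; these reactions all start from an aryl or pyridin-2-yl N-methylimidate, a phenyl acetimidate with an aryl or furyl group on nitrogen, or phenyl N-(3-methoxyphenyl)formimidate, with a second aromatic ring on the imidoyl carbon, on the ring that shifts or on nitrogen. All energies here are electronic, at ωB97M-V/def2-TZVP//B3LYP-D3(BJ)/def2-SVP in the gas phase, and a barrier is measured from the minimum at the reactant end of the path. The card's barriers: median 41.0 kcal/mol; eight in ten from 39.4 kcal/mol to 44.5 kcal/mol. Estimating each member by the median of all the others gives a mean absolute error of 1.8 kcal/mol, and 53% of the members come out within two kcal/mol. The estimate for this reaction is 40.8 kcal/mol: the median of the members beside it. The calculation on this reaction itself puts the barrier at 44.6 kcal/mol. That lies at the upper edge of the span of the card's middle eight tenths, within 0.1 kcal/mol of that end. Estimate and calculation lie 3.8 kcal/mol apart, the estimate too low; on the mean the card errs by 1.8 kcal/mol, so this miss is the larger. At the saddle point, C3-N7: between 1.81 Å and 1.89 Å in eight of ten of the card's reactions, 1.83 Å by the card's estimate, 1.88 Å in the calculation; C3-O8: between 1.69 Å and 1.79 Å in eight of ten of the card's reactions, 1.70 Å by the card's estimate, 1.78 Å in the calculation.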